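`Fc1c(F)c(F)c(CC[S@@H+:2][SiH2-:8])c(F)c1F`

On the reactant side, S2 carries H2, Si8 and the methylene end of a two-carbon chain, and the far end of that chain sits on a pentafluorophenyl ring. The step as drawn: `Fc1c(F)c(F)c(CC[S@@H+:2][SiH2-:8])c(F)c1F>>Fc1c(F)c(F)c(CC[S:2][SiH3:8])c(F)c1F`. As drawn, from left to right, this step is a shift of a hydrogen from sulfur to silicon in the Lewis adduct of a silylene with a single thiol molecule, the second half of the insertion into the S-H bond, computed in the gas phase. Now the atoms one at a time, starting with the reactant. S2 is drawn with a formal plus charge and three bonds: to H2, to Si8 and to the chain carbon. Si8 is drawn with a formal minus charge and also has three bonds: to S2 and to its two hydrogens. The two charges sit on neighbouring atoms, and the molecule as a whole is neutral. The six-membered ring has a fluorine on each of its five carbons that do not hold the chain, and two methylene carbons separate the ring from S2. The hydrogen that moves starts on S2 and ends on the adjacent atom, Si8. S2-H2 breaks and Si8-H2 forms, in the same step. The new bond in the product `Fc1c(F)c(F)c(CC[S:2][SiH3:8])c(F)c1F` is Si8-H2: Si8 now bears three hydrogens and S2, with two bonds, bears the silyl group and the chain, and neither atom carries a formal charge.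

Barriers from the reactant at its lowest located minimum, in electronic energy, in the gas phase, on geometries optimised at B3LYP-D3(BJ)/def2-SVP. From B3LYP-D3(BJ)/def2-SVP to B3LYP-D3(BJ)/def2-TZVP this step's barrier goes from 15.3 kcal/mol to 16.1 kcal/mol: by +0.8 kcal/mol. The 141 steps of its class computed alike show +1.1 kcal/mol in the median for that change, eight of ten between +0.3 kcal/mol and +1.5 kcal/mol: this step lies inside that span. The barrier at B3LYP-D3(BJ)/def2-TZVP of a next step computed alike is estimated by its barrier at B3LYP-D3(BJ)/def2-SVP with the class's median added, give or take 0.8 kcal/mol: for eight of ten or more of the counted steps the allowance was enough. Left as it stands, this step's 15.3 kcal/mol at B3LYP-D3(BJ)/def2-SVP lies 0.8 kcal/mol from its barrier at B3LYP-D3(BJ)/def2-TZVP; the class's median added gives a sum of 16.4 kcal/mol, 0.3 kcal/mol away: within the allowance. The 141 steps counted include this step.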